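`c1ccc([C:5]#[N+:1][S-:8])cc1.C1CC1[C:2]#[CH:4]>>c1ccc(-[c:5]2[n:1][s:8][cH:4][c:2]2C2CC2)cc1`

`c1ccc([C:5]#[N+:1][S-:8])cc1.c1cc([C:2]#[CH:4])co1>>c1ccc(-[c:5]2[n:1][s:8][cH:4][c:2]2-c2ccoc2)cc1`

The two reactions drawn here belong to one class: read from left to right, each is a 1,3-dipolar cycloaddition of a nitrile sulfide to an alkyne.

The single change between the two structures is the group on C2: a cyclopropyl group in the cyclopropyl member, a 3-furyl group in the 3-furyl member. The nitrile sulfide is benzonitrile sulfide in each reaction: a phenyl ring stands on C5, C5 is triply bonded to N1, and N1 is singly bonded to S8, with a formal positive charge on N1 and a formal negative charge on S8. The partner is a terminal alkyne in each reaction: C2 is triply bonded to C4, and C4 carries a hydrogen. The cyclopropyl group is a saturated three-membered carbon ring. The 3-furyl group is a five-membered ring of four carbons and one oxygen, attached through a carbon that has no bond to the oxygen. Two bonds form in each reaction: C5-C2 and S8-C4. No bond breaks outright; C5-N1 and C2-C4, drawn triple in the reactants, stand as ring bonds in the product. The varied group thus sits directly on an atom that gains a bond, and next to C4, which gains the other. Each product is an uncharged isothiazole, a five-membered ring running through C5, N1, S8, C4 and C2, with the phenyl ring on C5, the hydrogen on C4 and the varied group on C2.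

At 1.0 kcal/mol or less a gap counts as too close to call; the barriers are given in electronic energy, in the gas phase; the energies at both levels rest on the geometries optimised at B3LYP-D3(BJ)/def2-SVP; the zero of both barriers is the separated molecules.

At M06-2X/def2-TZVP the calculation gives 14.5 kcal/mol for the cyclopropyl member and 13.2 kcal/mol for the 3-furyl member; the 3-furyl member's is the lower by 1.3 kcal/mol.

At ωB97M-V/def2-TZVP the barrier is 12.2 kcal/mol for the cyclopropyl member and 10.9 kcal/mol for the 3-furyl member: the 3-furyl member has the lower barrier, by 1.3 kcal/mol.

The barriers move by -2.3 kcal/mol for the cyclopropyl member and by -2.3 kcal/mol for the 3-furyl member between M06-2X/def2-TZVP and ωB97M-V/def2-TZVP: taken as the 3-furyl member's barrier less the cyclopropyl member's, the gap is -1.3 kcal/mol before the change and after, the same to the tenth.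

Among 394 counted pairs that 307 reactions of the class form, barriers move by 1.9 kcal/mol in the median, gaps by 0.1 kcal/mol, each taken without its sign; in eight of ten pairs the gap moves by 0.4 kcal/mol at most; 146 of the pairs have a gap that is called at M06-2X/def2-TZVP: at ωB97M-V/def2-TZVP the order is kept in 120 of these, turned round in none and too close to call in 26; this pair is one of those counted.

If a further pair of this class is in question, the gap at M06-2X/def2-TZVP stands for the gap at ωB97M-V/def2-TZVP, give or take 0.4 kcal/mol in eight cases of ten; the barriers themselves move at least twice as far: 1.9 kcal/mol in the median against 0.1 kcal/mol; these numbers leave aside how near either level comes to the truth.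

This pair's own move of the gap, 0.0 kcal/mol, lies within the 0.4 kcal/mol that covers eight cases of ten; the pair's order holds: the 3-furyl member has the lower barrier at M06-2X/def2-TZVP and at ωB97M-V/def2-TZVP.

How often such an estimate holds was counted on some computed cases of the class; for further cases it may hold less often.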